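The bonds to be made and broken can be read from the labels of `CN[C:4](C(C)[CH3:5])=[O:1]>>CN[C@@:4]1([OH:1])[C@H](C)[CH2:5]1`: C4-C5 and O1-H5 form, and C5-H5 breaks. By its class are meant the steps of two public data sets, computed anew, that share its pattern of bonds formed, broken and changed in order between the same elements. The reactant, `CN[C:4](=[O:1])C(C)[CH3:5]`, is the amide of isobutyric acid with methylamine. Its carbonyl carbon C4 carries the carbonyl oxygen O1, a nitrogen bearing one methyl group and one hydrogen, and a branching carbon. That branching carbon bears one hydrogen and two methyl groups. C5 is the carbon of one of these methyl groups, and H5 is one of its three hydrogens. C4 and C5 are not bonded in the reactant, because the branching carbon lies between them. O1 bears no hydrogen, and C4 has three neighbours. In this one step, H5 passes from C5 to O1, and C5 becomes bonded to C4. C4-O1 drops to a single bond. The nitrogen and the second methyl group on the branching carbon take no part in the bonds that change. At the saddle point, the reacting atoms C4, O1, H5 and C5 form a ring of four atoms. The product, `CN[C@:4]1([OH:1])[CH2:5][C@H]1C`, is a cyclopropanol. Its new three-membered ring consists of C4, C5 and the former branching carbon. C4 now bears a hydroxyl group and the methylamino group, and C5 is a ring methylene. The product is drawn with a defined configuration at C4 and at the ring carbon bearing the methyl group. Reactant and product are isomers, and neither carries a formal charge. Electronic energies in the gas phase, barriers from the minimum at the reactant end of the path; both levels on geometries from B3LYP-D3(BJ)/def2-SVP. Between M06-2X/def2-TZVP and ωB97M-V/def2-TZVP this step's barrier moves by -0.3 kcal/mol: from 80.0 kcal/mol to 79.7 kcal/mol. In its class, 95 steps computed alike, the same change comes to -0.4 kcal/mol in the median and to between -1.8 kcal/mol and +0.6 kcal/mol in eight of ten: this step lies inside that span. Between M06-2X/def2-TZVP and ωB97M-V/def2-TZVP the class's median move is small, -0.4 kcal/mol: on a next step of this class computed alike it is the allowance that counts: 1.4 kcal/mol around the barrier at M06-2X/def2-TZVP with the median added, as in eight of ten or more of these steps. For this step the sum is 79.6 kcal/mol and the barrier at ωB97M-V/def2-TZVP 79.7 kcal/mol: 0.1 kcal/mol apart, within the allowance; taken as it is, the barrier at M06-2X/def2-TZVP misses that at ωB97M-V/def2-TZVP by 0.3 kcal/mol; this step is itself among the 95 steps counted.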